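Same in both reactions: a ring of four atoms, one of them oxygen, with a carbon-carbon double bond and one ring carbon carrying two methyl groups. The step as drawn for one of the pair is `CO[C:5]1=[CH:2][O:4][C:3]1(C)C>>CO[C:5]([CH:2]=[O:4])=[C:3](C)C`. O4-C3 breaks and the ring opens. In the drawn product, O4-C2 has risen to a double bond, C5-C3 has risen to a double bond, and C2-C5 has dropped to a single bond. The two methyl groups stay on C3 throughout.

One thing changes, the group on C5: methoxy in `CO[C:5]1=[CH:2][O:4][C:3]1(C)C`, 4-(methoxycarbonyl)phenyl in `COC(=O)c1ccc([C:5]2=[CH:2][O:4][C:3]2(C)C)cc1`. C5 sits next to the bond that breaks: it is bonded to C3, one end of O4-C3. Open questions for later me: how high is the barrier with each group, how stretched is the breaking bond at the saddle point, and what charge do its two end atoms carry there?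

Energies need their convention: energies are given in electronic energy at ωB97M-V/def2-TZVP//B3LYP-D3(BJ)/def2-SVP in the gas phase, unless something else is named, and a barrier is counted from the reactant at its lowest located minimum. Swapping the group on C5, the calculation has this: from the 4-(methoxycarbonyl)phenyl member to the methoxy member the barrier in electronic energy above the reactant at its lowest located minimum at ωB97M-V/def2-TZVP//B3LYP-D3(BJ)/def2-SVP in the gas phase goes up by 3.9 kcal/mol, from 27.8 kcal/mol to 31.7 kcal/mol.

Now the two saddle points. Convention for the charges: the bond orders are of Wiberg's kind, in the IAO basis and the charges are IAO charges, at B3LYP-D3(BJ)/def2-SVP. Start with the one bond that breaks, O4-C3. The methoxy member shows an O4-C3 distance of 2.06 Å at the transition state of the methoxy member, and the 4-(methoxycarbonyl)phenyl member shows an O4-C3 distance of 2.09 Å at the transition state of the 4-(methoxycarbonyl)phenyl member. Where on the path does each saddle point stand? Computed, the transition state is central in both members.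

Next, the two ends of that bond. At the oxygen end, the charge on O4 at the transition state of the 4-(methoxycarbonyl)phenyl member, -0.45 e, and that at the transition state of the methoxy member, -0.47 e, are about the same. At the carbon end, next to the varied group, the charge on C3 at the transition state of the 4-(methoxycarbonyl)phenyl member, 0.28 e, is more positive than that at the transition state of the methoxy member, 0.23 e.

Where does the step end? The open-chain products are `COC(C=O)=C(C)C` and `COC(=O)c1ccc(C(C=O)=C(C)C)cc1`. For these two, the reaction energy in electronic energy between the separate, relaxed molecules of the two sides at ωB97M-V/def2-TZVP//B3LYP-D3(BJ)/def2-SVP in the gas phase for the 4-(methoxycarbonyl)phenyl member, -16.0 kcal/mol, is higher than that for the methoxy member, -21.1 kcal/mol.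

Another computed pair of barriers completes the energy side: the barrier in electronic energy above the reactant at its lowest located minimum at B3LYP-D3(BJ)/def2-SVP in the gas phase for the 4-(methoxycarbonyl)phenyl member, 24.0 kcal/mol, is lower than that for the methoxy member, 27.3 kcal/mol.

Does the charge on C3 at the transition state go along with the barrier in this pair?

In this pair the lower barrier in electronic energy above the reactant at its lowest located minimum at ωB97M-V/def2-TZVP//B3LYP-D3(BJ)/def2-SVP in the gas phase goes with the more positive charge on C3 at the transition state.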